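Note to self on this nitrone step. The nitrone `C=CC[N+:7](=[CH2:5])[O-:9]` carries an allyl group on N7, with the methylene end C5 double-bonded to that same nitrogen and the oxygen O9 single-bonded to it; the alkyne `CC(C)[C:6]#[CH:2]` has an isopropyl group on C6 and a single hydrogen on C2. The product side is `C=CC[N:7]1[CH2:5][CH:2]=[C:6](C(C)C)[O:9]1`.

As drawn, from left to right, this step is a 1,3-dipolar cycloaddition of a nitrone to an alkyne.

In the nitrone, N7 carries the formal plus charge and O9 the formal minus charge. On the product side there are two new bonds: C5-C2 forms between the methylene end and the hydrogen-bearing alkyne carbon, and O9-C6 closes between the oxygen and the isopropyl-bearing carbon. The new ring is five-membered and runs N7, C5, C2, C6, O9, with O9 joined back to N7. No drawn bond is gone outright. C5-N7 drops to a single bond. C2-C6, triple in the alkyne, is a double bond in the product. Both formal charges are gone, with N7 and O9 neutral as drawn.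

Each reaction energy is taken between the separate, relaxed molecules of the two sides; one set of geometries, optimised at B3LYP-D3(BJ)/def2-SVP, serves both levels; the comparison is of electronic energies in the gas phase. This step's reaction energy reads -53.1 kcal/mol at B3LYP-D3(BJ)/def2-SVP and -44.8 kcal/mol at B3LYP-D3(BJ)/def2-TZVP, a shift of +8.3 kcal/mol. In this class, with 416 steps counted, the shift has its median at +7.6 kcal/mol; +6.4 kcal/mol to +8.9 kcal/mol holds eight of ten; among those counted, this step lies inside that span. For a further step in this class, add 7.6 kcal/mol to the value at B3LYP-D3(BJ)/def2-SVP, and the result estimates its reaction energy at B3LYP-D3(BJ)/def2-TZVP, give or take 1.3 kcal/mol (how far the span above reaches from its median); the margin is on the shift between the two levels alone, not on how accurate either level is. On this step: -53.1 kcal/mol plus 7.6 kcal/mol gives -45.5 kcal/mol, where B3LYP-D3(BJ)/def2-TZVP gives -44.8 kcal/mol, 0.7 kcal/mol away, inside the margin.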